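In the diene `N#C/[CH:5]=[CH:7]\[CH:9]=[CH2:6]` a cyano group sits on the terminal carbon C5, while the other terminus, C6, is an unsubstituted methylene end. In the alkene `O=C[CH:1]=[CH2:8]` the aldehyde group sits on C1, and C8 is a plain methylene end. The product `N#C[C@@H:5]1[CH:7]=[CH:9][CH2:6][C@@H:1](C=O)[CH2:8]1` is a cyclohexene in which C5 still bears the cyano group and C1 still bears the aldehyde group. Reading the two sides against each other, C6-C1 forms and C5-C8 forms, so the substituted diene carbon is joined to the unsubstituted alkene carbon, and the methylene end of the diene to the carbon next to the aldehyde. Within the diene, C6-C9 drops to a single bond, C7-C5 drops to a single bond, and C9-C7 rises to a double bond. In the alkene, C1-C8 drops to a single bond. At the saddle point the reacting atoms form a ring of six atoms, with the diene s-cis and the approach endo. The saddle point and the minima on both sides were optimised at B3LYP-D3(BJ)/def2-SVP in the gas phase; every other level is a single point on those structures. How high is the barrier, and how far does the number depend on the level at which it is evaluated? For the energies, barriers are counted from the separated molecules; unless something else is named they are given in electronic energy, in the gas phase, at B3LYP-D3(BJ)/def2-SVP. The shifts come before the barriers themselves. According to the calculation, in electronic energy in the gas phase, the change from B3LYP-D3(BJ)/def2-SVP to M06-2X/6-31G(d)//B3LYP-D3(BJ)/def2-SVP raises the barrier, counted from the separated molecules, by 2.0 kcal/mol. For the remaining level, in electronic energy in the gas phase, the change from B3LYP-D3(BJ)/def2-SVP to ωB97X-D/6-311+G(d,p)//B3LYP-D3(BJ)/def2-SVP raises the barrier, counted from the separated molecules, by 6.3 kcal/mol. What is the energy change of the whole step at the geometry's own level? The computed answer is a reaction energy in electronic energy between the separate, relaxed molecules of the two sides at B3LYP-D3(BJ)/def2-SVP in the gas phase that comes to -39.9 kcal/mol. As for the barriers in the same order of levels, keeping the structures of the saddle point and of the minima on both sides as B3LYP-D3(BJ)/def2-SVP gave them, the barrier in electronic energy above the separated molecules in the gas phase is 13.7 kcal/mol at B3LYP-D3(BJ)/def2-SVP, 15.6 kcal/mol at M06-2X/6-31G(d) and 20.0 kcal/mol at ωB97X-D/6-311+G(d,p).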